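I start with what is drawn. The diene is `CCS/[CH:1]=[CH:6]/[CH:5]=[CH2:7]`. An ethylthio group sits on C1, and C7 is a bare methylene end. The partner is `O=C[CH:9]=[CH2:8]`. Its aldehyde group sits on C9, and C8 is a methylene end. I pair the ends. C7-C8 forms and C1-C9 forms. C5-C6 rises to a double bond. C7-C5 drops to a single bond, C6-C1 drops to a single bond, and C8-C9 drops to a single bond. The product `CCS[C@@H]1C=CCC[C@H]1C=O` is a cyclohexene with the sulfur group and the aldehyde group on neighbouring ring carbons. At the saddle point the reacting atoms form a ring of six atoms, in the exo shape, with the aldehyde's carbonyl group s-cis to the reacting C8-C9 double bond.

Before any number, what would one expect? The forecaster reasoned that the sulfur lone pair makes the diene a donor and that the aldehyde makes the other molecule an acceptor. It reasoned that this pairing should trim the barrier relative to an unactivated case. For the reaction energy, the forecaster argued that two pi bonds become two sigma bonds as the ring closes, so a strongly negative value was expected. The forecaster thought that the two substituents would change this only slightly.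

Now I need an energy, so I fix the convention: barriers are counted from the separated molecules; unless something else is named they are given in electronic energy, in the gas phase, at ωB97M-V/def2-TZVP//B3LYP-D3(BJ)/def2-SVP. For the saddle point I commit to a 15.1 kcal/mol barrier in electronic energy above the separated molecules at ωB97M-V/def2-TZVP//B3LYP-D3(BJ)/def2-SVP in the gas phase. On that number, the blind forecast of 16.0 kcal/mol for the barrier in electronic energy above the separated molecules at ωB97M-V/def2-TZVP//B3LYP-D3(BJ)/def2-SVP in the gas phase lies 0.9 kcal/mol over the calculated value and counts as a hit. The other side of the step comes next. The blind forecast of -39.0 kcal/mol for the reaction energy in electronic energy between the separate, relaxed molecules of the two sides at ωB97M-V/def2-TZVP//B3LYP-D3(BJ)/def2-SVP in the gas phase lies 4.5 kcal/mol over the calculated value.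

The same saddle point can be quoted in other ways. I go through them one at a time. One term needs a word before I begin. The enthalpy of activation is the difference in heat content between the saddle point and the starting molecules, with thermal terms added to the electronic and zero-point parts. I begin the walk: going from electronic energy to electronic energy with zero-point energy at B3LYP-D3(BJ)/def2-SVP in the gas phase raises the barrier, counted from the separated molecules, by 2.2 kcal/mol. One step on, going from electronic energy to enthalpy at B3LYP-D3(BJ)/def2-SVP in the gas phase raises the barrier, counted from the separated molecules, by 1.3 kcal/mol. Another step on, going from electronic energy to free energy (harmonic, 1 atm) at B3LYP-D3(BJ)/def2-SVP in the gas phase raises the barrier, counted from the separated molecules, by 14.9 kcal/mol. I keep the harmonic treatment and change the standard state, and the calculation yields a 28.1 kcal/mol barrier in free energy (harmonic, 1 M) above the separated molecules at ωB97M-V/def2-TZVP//B3LYP-D3(BJ)/def2-SVP in the gas phase. With the low modes treated after Grimme, I end at a 28.9 kcal/mol barrier in free energy (low modes after Grimme, 1 M) above the separated molecules at ωB97M-V/def2-TZVP//B3LYP-D3(BJ)/def2-SVP in the gas phase.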